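The bonds to make in `CC[C:4](C)=[C:6]=O.CC[C:7](C)=[C:5]=O>>CC[C@@:4]1(C)[C:6](=O)[C@@:7](C)(CC)[C:5]1=O` are C4-C5 and C6-C7. As drawn, from left to right, this step is a [2+2] cycloaddition of two ketenes to a cyclobutane-1,3-dione. Two bonds form and nothing is broken outright: C4-C6 drops to a single bond, and C7-C5 drops to a single bond.

One molecule is `CC[C:4](C)=[C:6]=O`, the other `CC[C:7](C)=[C:5]=O`. With the labels stripped, both are `CCC(C)=C=O`, ethylmethylketene, so a compound is meeting a second copy of itself. Taking the molecule that carries C4 and C6: C6 is the central carbon of the ketene unit, with a double bond to C4 and a double bond to oxygen and no other group. C4 is the substituted carbon, with a methyl group and an ethyl group. The partner is built identically: C5 is the carbon with the oxygen, and C7 is the carbon with the methyl and ethyl groups. None of these four reacting carbons carries hydrogen.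

Watch the pairing. Each new bond joins an oxygen-bearing carbon of one molecule to an alkyl-bearing carbon of the other: C4 to C5, and C6 to C7. The two oxygen-bearing carbons stay apart, and so do the two alkyl-bearing carbons.

The product, `CC[C@@:4]1(C)[C:6](=O)[C@@:7](C)(CC)[C:5]1=O`, has a new four-membered ring running C4, C5, C7, C6 and back to C4. C5 and C6 are now ring ketone carbons, each with its oxygen on a double bond, and they stand across the ring from each other. C4 and C7 each bear a methyl group, an ethyl group and two ring bonds, and both are drawn with a defined configuration.

Electronic energies in the gas phase, barriers from the separated molecules; both levels on geometries from B3LYP-D3(BJ)/def2-SVP. +4.2 kcal/mol: by so much this step's barrier moves from B3LYP-D3(BJ)/def2-SVP, 14.5 kcal/mol, to ωB97M-V/def2-TZVP, 18.7 kcal/mol. In its class, 99 steps computed alike, the same change comes to +4.6 kcal/mol in the median and to between +3.6 kcal/mol and +5.9 kcal/mol in eight of ten: this step lies inside that span. The barrier at B3LYP-D3(BJ)/def2-SVP with the class's median added came within 1.3 kcal/mol of the barrier at ωB97M-V/def2-TZVP in eight of ten or more of these steps: allow for as much on a next step of the class. For this step the sum is 19.1 kcal/mol and the barrier at ωB97M-V/def2-TZVP 18.7 kcal/mol: 0.4 kcal/mol apart, within the allowance; without the median added the miss is 4.2 kcal/mol; this step is itself among the 99 steps counted.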